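`N[C:1](=O)[O:6]O.C[CH:3]=[CH2:7]`

Question: how far, and which way, does the barrier of this step shift between two kinds of calculation on one set of geometries, does the step go with its class, and what is to be allowed for on a next step of the class? An amino group, a carbonyl oxygen and O6 sit on C1, a hydroxyl group sits on O6, and a methyl group sits on C3, beside the terminal methylene carbon C7, as the drawn reaction has it: `N[C:1](=O)[O:6]O.C[CH:3]=[CH2:7]>>C[C@@H:3]([C:1](N)=O)[CH2:7][O:6]O`. In this step a carbon-carbon bond forms, a carbon-oxygen bond forms, a carbon-oxygen bond breaks and a carbon-carbon double bond becomes a single bond; the steps of its class, steps that start from two molecules, taken from a public data set and computed anew, all share this pattern of bonds between the same elements. Membership goes by the changing bonds and by which of them share an atom, not by what else the molecules bear; the largest member has 10 non-hydrogen atoms. One molecule is peroxycarbamic acid, with C1 as its carbonyl carbon and O6 as the peroxy oxygen bonded to it. The other is propene, with its double bond between C3 and C7. The carbon-oxygen bond C1-O6 breaks. C1, with its amino group and carbonyl oxygen, is joined to C3 by the new bond C3-C1, and O6, with its hydroxyl group, is joined to C7 by the new bond C7-O6. C3-C7 drops to a single bond. At the saddle point the reacting atoms C1, C3, C7 and O6 form a ring of four atoms. The product is an amide: C3 now bears the methyl group, one hydrogen, C1 and C7, and is a stereocentre as drawn, while C7 bears two hydrogens and the new hydroperoxide end. Gas phase, electronic energies, barriers from the separated molecules; the geometries come from B3LYP-D3(BJ)/def2-SVP. This step's barrier reads 52.4 kcal/mol at B3LYP-D3(BJ)/def2-SVP and 58.8 kcal/mol at ωB97M-V/def2-TZVP, a move by +6.4 kcal/mol. Eight of ten of the 179 steps of its class computed alike show a move between +2.7 kcal/mol and +9.2 kcal/mol, with a median of +5.3 kcal/mol: this step lies inside that span. What carries over to a next step computed alike is the barrier at B3LYP-D3(BJ)/def2-SVP plus the class's median, with an allowance of 3.9 kcal/mol, as an estimate of the barrier at ωB97M-V/def2-TZVP: it held in eight of ten or more of these steps. Taken as it is, this step's barrier at B3LYP-D3(BJ)/def2-SVP misses the one at ωB97M-V/def2-TZVP by 6.4 kcal/mol; adding the median gives 57.7 kcal/mol and leaves 1.1 kcal/mol: within the allowance. This step is itself among the 179 steps counted.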